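Every bond present at the start is still present at the finish, and the two ends of the step are drawn alike. The step, each time, is a biaryl-type turn through the plane. You brought a one-line question about three molecules, and the drawings carry us a long way before any energy appears. Coordinates and energies were produced by OrbMol v2, a neural network potential. Let us take each drawing in turn, beginning at its axis and then walking outward. Notice that each axis joins ring to ring, and each side brings its own pair of neighbours.

Take `CNC(=O)c1c(-c2ccc(F)cc2)oc2c[c:6]([N:7](C)S(C)(=O)=O)[c:8](-[c:1]3[cH:3]c4c(=O)n(Cc5ccc(F)cc5)nnc4c[c:5]3Cl)[cH:4]c12`, compound P. The bond C8-C1 joins the benzene ring of a benzofuran to the benzene ring of a fused triazinone; far from that bond, the benzofuran carries a fluorophenyl ring and a methyl amide, while the triazinone carries a fluorobenzyl group. Next to the axis of compound P, C6 bears a nitrogen substituent, C4 bears a hydrogen, C5 bears a chlorine and C3 bears a hydrogen.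

Next comes `CS(=O)(=O)CCn1c(C(=O)N2CCC(C(N)=O)(N3CCCCC3)CC2)[cH:10][c:17](-[c:15]2[c:9]([Cl:12])cc(Cl)c[cH:16]2)[c:14]1-[c:13]1ccc(Cl)cc1`, compound Q. Here C15-C17 joins a benzene ring to a pyrrole, whose nitrogen carries a methylsulfonylethyl chain and whose neighbouring carbon carries a piperidine amide. Of the four atoms beside the axis of compound Q, C9 bears a chlorine, C16 bears a hydrogen, C14 bears an aryl ring and C10 bears a hydrogen.

Last is `Clc1cccc[c:25]1-[c:19]1nnc(Cc2c[nH]c3ccccc23)[n:24][c:22]1-[c:18]1[cH:20]ccc[c:21]1Cl`, compound R. The bond C22-C18 joins a triazine to a benzene ring, and the triazine also carries an indole through a methylene bridge. Around C22-C18 of compound R, C21 bears a chlorine, C20 bears a hydrogen, C19 bears an aryl ring and N24 is bare.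

Here is your question again: how do the barriers rank? Before the energies, follow each ring through the plane and watch which atoms meet.

Begin with the benzofuran case. In the flat form of compound P C6 lines up with C3, and C4 with C5. The angle between the two ring planes of compound P reads 3° at the top, against about 70° at the outset and about 60° at the finish. Where C6 of compound P passes C3, the nearest approach is N7···H3 at 2.03 Å.

Turn now to the pyrrole case. At the top C9 of compound Q faces C10 and C16 faces C14. The twist of one ring against the other of compound Q goes from about 55° at the outset to 1° at the top and to about 55° at the finish. On the edge where C9 of compound Q faces C10, the closest contact at the top is Cl12···H10 at 2.42 Å. The group joined through C14-C13 of compound Q turns as well.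

The triazine case finishes the walk. Going through the plane brings C19 of compound R past C20 and N24 past C21. The twist of one ring against the other of compound R goes from about 55° at the outset to 6° at the top and to about 75° at the finish. Where C19 of compound R passes C20, the nearest approach is C25···H20 at 2.19 Å. A turn about C25-C19 of compound R comes with the motion.

Keep those contacts beside the atoms that carry them as we turn to energy. Gas-phase electronic energy is meant, measured from the starting minimum. On that scale the computation shows a saddle point 6.3 kcal/mol above the start for compound Q. It then gives a saddle point 11.4 kcal/mol above the start for compound R, and it finds a climb of 17.8 kcal/mol to the saddle point for compound P. One starting conformer of each molecule was followed. Now look at the far end of each step. End minus start of compound P is 0.9 kcal/mol, too little to call one the lower. The potential approximates ωB97M-V in def2-TZVPD. The end minus the start of compound Q is 0.5 kcal/mol, too little to call one the lower. A single saddle point was computed per molecule, and others may exist. The step of compound R ends 1.9 kcal/mol above its start. These molecules differ in more than the groups beside the axis. Set the three barriers side by side and you have your answer. Ranked by rising barrier: compound Q, compound R, compound P.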